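A: Two bonds have to break in `O=[c:6]1[o:2][c:7](-c2cccc(-c3ncco3)c2)[n:1][s:4]1>>O=[C:6]=[O:2].c1cc(-c2ncco2)cc([C:7]#[N+:1][S-:4])c1`: C7-O2 and S4-C6. The drawing makes no bond between atoms that were apart.

B: Then what does each fragment keep?

A: C6 leaves with O2 and with its exocyclic oxygen, and C6-O2 rises to a double bond. The other fragment keeps C7, N1 and S4 in a chain. There C7-N1 is drawn as a triple bond, with a formal plus charge on N1 and a formal minus charge on S4. The aryl group on C7 is drawn alike on both sides.

B: The ring that holds the sulfur has five atoms as drawn, and it comes apart here. The step drawn here, read from left to right, is a loss of carbon dioxide from a 1,3,4-oxathiazol-2-one to a nitrile sulfide.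

A: Yes. Now the open questions. How high is the saddle point of this step, what does the step cost between the separate molecules, and how far do those numbers differ from level to level?

B: Which structures carry the numbers?

A: The saddle point and the minima on both sides were optimised at B3LYP-D3(BJ)/def2-SVP. Every other level here is a single point on those structures, and each of them gives a barrier and a reaction energy.

B: Start with the level of the optimisation, then.

A: Barriers are counted from the reactant at its lowest located minimum; unless something else is named they are given in electronic energy, in the gas phase, at B3LYP-D3(BJ)/def2-SVP. For this step the calculation finds a barrier in electronic energy above the reactant at its lowest located minimum at B3LYP-D3(BJ)/def2-SVP in the gas phase that comes to 34.2 kcal/mol. The step comes with a reaction energy in electronic energy between the separate, relaxed molecules of the two sides at B3LYP-D3(BJ)/def2-SVP in the gas phase that comes to 14.8 kcal/mol.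

B: Take B3LYP/6-31G(d) next. What does the step cost there?

A: The calculation now places the saddle point at a barrier in electronic energy above the reactant at its lowest located minimum at B3LYP/6-31G(d)//B3LYP-D3(BJ)/def2-SVP in the gas phase that comes to 34.8 kcal/mol. Alongside it stands a reaction energy in electronic energy between the separate, relaxed molecules of the two sides at B3LYP/6-31G(d)//B3LYP-D3(BJ)/def2-SVP in the gas phase that comes to 10.5 kcal/mol. As a shift, in electronic energy in the gas phase, the change from B3LYP-D3(BJ)/def2-SVP to B3LYP/6-31G(d)//B3LYP-D3(BJ)/def2-SVP moves the barrier, counted from the reactant at its lowest located minimum, by 0.6 kcal/mol, which counts as about the same.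

B: And with B3LYP-D3(BJ)/def2-TZVP, the basis set changed and the functional kept?

A: That single point yields a barrier in electronic energy above the reactant at its lowest located minimum at B3LYP-D3(BJ)/def2-TZVP//B3LYP-D3(BJ)/def2-SVP in the gas phase that comes to 33.6 kcal/mol. For the two sides it yields a reaction energy in electronic energy between the separate, relaxed molecules of the two sides at B3LYP-D3(BJ)/def2-TZVP//B3LYP-D3(BJ)/def2-SVP in the gas phase that comes to 11.8 kcal/mol. In electronic energy in the gas phase, the change from B3LYP-D3(BJ)/def2-SVP to B3LYP-D3(BJ)/def2-TZVP//B3LYP-D3(BJ)/def2-SVP moves the barrier, counted from the reactant at its lowest located minimum, by 0.6 kcal/mol, which counts as about the same.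

B: One level remains. What stands there?

A: Here the step has a barrier in electronic energy above the reactant at its lowest located minimum at ωB97X-D/def2-TZVP//B3LYP-D3(BJ)/def2-SVP in the gas phase that comes to 41.3 kcal/mol. It comes with a reaction energy in electronic energy between the separate, relaxed molecules of the two sides at ωB97X-D/def2-TZVP//B3LYP-D3(BJ)/def2-SVP in the gas phase that comes to 17.2 kcal/mol.

B: And the shift against the level of the optimisation?

A: In electronic energy in the gas phase, the change from B3LYP-D3(BJ)/def2-SVP to ωB97X-D/def2-TZVP//B3LYP-D3(BJ)/def2-SVP raises the barrier, counted from the reactant at its lowest located minimum, by 7.1 kcal/mol.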